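Take a look at the step on the board: `C([C@H](C)C/[CH:1]=[CH:2]/C(OCC)=O)CC=C(C)C.[CH:4]1C[CH:5]=[CH:7][CH:8]=1.N(C(Nc1cc(cc(c1)C(F)(F)F)C(F)(F)F)=S)c1cc(C(F)(F)F)cc(C(F)(F)F)c1>>CC(C)=CCC[C@@H](C[C@@H:1]1[C@H:5]2C[C@@H:4]([C@H:2]1C(=O)OCC)[CH:8]=[CH:7]2)C.C(c1cc(cc(NC(=S)Nc2cc(C(F)(F)F)cc(c2)C(F)(F)F)c1)C(F)(F)F)(F)(F)F`. The first thing the forecaster thought was that the diaryl thiourea would form no new bond and would act only on the ester carbonyl oxygen. The drawing shows a Diels-Alder reaction of an unsaturated carbonyl compound with a thiourea beside it. The forecaster was shown the drawings, the changing bonds, the method and what was asked, and no number.

What can you read off the drawing? C1-C5 and C2-C4 form. C2-C1 falls to a single bond, C5-C7 and C8-C4 drop to single bonds, and C7-C8 rises to a double bond. C2 carries the ester group, and C1 carries the branched alkyl chain.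

Which new bond should be the shorter one at the transition state? The forecaster reasoned that the ester group would make C1 the most electrophilic site. It expected C1-C5 to be the shorter bond and C2-C4 to be clearly longer. The forecaster expected the thiourea to increase this imbalance because it should shift charge demand onto C1. It reasoned that the branched chain on C1 would work slightly against this. The forecaster pictured one concerted transition state with two unequal new bonds.

And how high should the barrier be? The forecaster reasoned that the alkyl group on C1 would push the barrier up and that the thiourea would pull it down by a similar amount. The forecaster thought that the partners would lie against each other in the reactant, and it reasoned that this contact would add a partial penalty to the barrier.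

Now, what does the calculation say? OrbMol v2 (a neural network potential) gave both energies and geometries. The potential aims to copy ωB97M-V with def2-TZVPD. Geometries and energies both include a correction from a small network taught on similar steps at the potential's target DFT level. Energies are gas-phase electronic energy, measured from the reactant-side minimum; at the reactant end the molecules lie together as one complex.

Begin with the height. The calculation gives a barrier of 17.9 kcal/mol, and the blind forecast of 16.0 kcal/mol for the barrier ended up 1.9 kcal/mol too low. For the step as a whole you get a reaction energy that comes to -21.9 kcal/mol between the path's two minima, where the products lie together as one complex. One conformer and arrangement of the partners was followed, and a lower one may exist.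

Next, look at the bonds themselves. Wiberg bond orders were taken from GFN2-xTB. The two new bonds show C1-C5 with a bond order of 0.41 in the transition structure and C2-C4 with a bond order of 0.23. The alkene carbons have C2-C1 with a bond order of 1.41. Around the diene ring you see C5-C7 with a bond order of 1.41, C7-C8 with a bond order of 1.40 and C8-C4 with a bond order of 1.51.

How long are the new bonds once made? You see C1-C5 measuring 1.56 Å at the path's product end and C2-C4 measuring 1.58 Å at the end of the path. Now set beside them C1-C5 measuring 2.06 Å at the transition state, and the guess of 2.10 Å for C1-C5 came out 0.04 Å too long. The partner bond has C2-C4 of length 2.37 Å in the transition state, and the guess of 2.50 Å for C2-C4 came out 0.13 Å too long. Not drawn is a hydrogen bond at all three points, from a hydrogen on nitrogen of the diaryl thiourea to a carbonyl oxygen. The drawing leaves out a hydrogen bond from another hydrogen on nitrogen of the diaryl thiourea to a carbonyl oxygen, present at all three points. The carbonyl group on the alkene lies away from the diene (exo), and the other approach is not told here.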